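`CC1(C)[C@@H](O)[C@H](n2ccccc2=O)c2ccc(Br)cc2[C:2]1=[O:6].[RuH2:4]<-1<-2(<-[P](C)(CC[NH:5]2CC[P]1(C)C)C)<-[C-]#[O+]`

Both sides of this step keep the bromine on its benzene ring, the hydroxyl group, the nitrogen-linked ring with its carbonyl and the dimethyl carbon beside C2, and ruthenium holds on to its other hydride. Here is the step:

`CC1(C)[C@@H](O)[C@H](n2ccccc2=O)c2ccc(Br)cc2[C:2]1=[O:6].[RuH2:4]<-1<-2(<-[P](C)(CC[NH:5]2CC[P]1(C)C)C)<-[C-]#[O+]>>CC1(C)[C@@H](O)[C@H](n2ccccc2=O)c2ccc(Br)cc2[C@H:2]1[O-:6].[RuH+:4]<-1<-2(<-[P](CC[NH:5]1CC[P]2(C)C)(C)C)<-[C-]#[O+]`

As drawn, the step is a hydride transfer from ruthenium to a carbonyl carbon, which gives an ion pair. The two molecules lie together as a single complex at the start. Behind the energies and geometries stands OrbMol v2 (a neural network potential). Reading the metal first: Ru4 carries H4 and the other hydride, and N5 of the pincer carries H5. The ligands on Ru4 at the start include carbon monoxide and an amine pincer with two dimethylphosphino arms. Arrows in the drawing mark ligands that give both electrons of the bond. The acceptor is the ketone at C2, with O6 on it, in the ring fused to the bromobenzene. In the drawing C2-H4 forms, and Ru4-H4 breaks. In the end drawing O6 is an alkoxide on a new stereocentre at C2, and the metal fragment is a cation.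

The forecaster was given the structures, the type of step, the method and a remark on the start, but no number. The forecaster reasoned that the other hydride on ruthenium activated H4 strongly, and that the dimethylphosphino arms left the metal electron-rich and accessible, with carbon monoxide withdrawing too little density to stop delivery. It expected H5 on N5 to steady the growing charge on O6, in an outer-sphere approach without proton transfer in this step. It judged that the lost conjugation of the aryl ketone and the crowding at C2 from the quaternary carbon raised the barrier somewhat, while the bromine helped C2 accept hydride. It allowed that the hydroxyl and the other ring carbonyl offered extra support to O6, though the ring geometry limited this. It reasoned that charge separation cost a lot in the gas phase, but that the tight ion contact held by H5 recovered most of it, and it expected a modestly uphill step. It judged the saddle point somewhat late, with a long carbon-hydrogen distance retained and the ruthenium-hydrogen distance only slightly stretched.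

OrbMol v2 was fitted to ωB97M-V/def2-TZVPD; a small network taught at that level on like steps corrected its electronic energies. Now for the calculation, energies first and geometry after. Barriers are counted from the first minimum, as gas-phase electronic energy. The step climbs to a saddle point 14.0 kcal/mol above the start. The start is one located arrangement of the partners, in one conformer, which need not be the lowest. The second minimum sits 11.0 kcal/mol above the first, and that leaves an activation barrier of 3.0 kcal/mol for the way back. Zero-point energy is not part of the electronic energies, while a hydrogen moves in this step. Verdict on the energies: on the barrier the forecaster said 11.5 kcal/mol, which is 2.5 kcal/mol too low. For the end minus the start the guess was 5.5 kcal/mol, 5.5 kcal/mol too low.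

How far along is H4 at the top of the climb? At the transition state C2-H4 stands at 1.58 Å, and Ru4-H4 is 1.81 Å at the saddle point. For C2-H4 at the saddle the guess stood at 1.55 Å, 0.03 Å too short. On Ru4-H4 in the transition state the forecaster offered 1.86 Å, which is 0.05 Å too long. The angle Ru4-H4-C2 is 146° at the transition state. O6-C2 is 1.26 Å at the saddle, and Ru4-N5 is 2.19 Å at the saddle. On the amine side, at the saddle point N5-H5 reads 1.04 Å, and O6···H5 is 1.82 Å at the saddle. At the transition state the angle N5-H5-O6 comes to 152°. Last, the loose ends in these notes. H5 stays on N5, and at the end it holds O6 in an ion pair, and its own move was not followed. At the end H4 still bridges to Ru4, though the drawing shows no bond. Bond lengths at the start and the end are left out, as too few were checked. Only this one step of the cycle was computed.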